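`C1C[N+:2]([O-:6])=[CH:8]C1.N#CC[C:7]#[CH:3]>>N#CC[C:7]1=[CH:3][C@H:8]2CCC[N:2]2[O:6]1`

`C1C[N+:2]([O-:6])=[CH:8]C1.FC(F)[C:7]#[CH:3]>>FC(F)[C:7]1=[CH:3][C@@H:8]2CCC[N:2]2[O:6]1`

The two reactions drawn here belong to one class: read from left to right, each is a 1,3-dipolar cycloaddition of a nitrone to an alkyne.

Both the cyanomethyl member and the difluoromethyl member start from one nitrone, a five-membered ring of N2, C8 and three methylene carbons. N2 carries the formal positive charge, a double bond to C8 and a single bond to O6, which carries the formal negative charge. The alkyne partner in each reaction has a triple bond C3-C7, with a hydrogen on C3 and the varied group on C7. Two bonds form in both reactions: C8-C3 joins the carbon end of the nitrone to the hydrogen-bearing alkyne carbon, and O6-C7 joins the oxygen to the substituted alkyne carbon. No bond breaks as drawn. C8-N2 drops to a single bond, and C3-C7 becomes a double bond. The one change lies on C7, an atom that gains a bond: the cyanomethyl member has a methylene group there that carries a cyano group, and the difluoromethyl member has a carbon that carries two fluorine atoms and one hydrogen. Each product is an uncharged bicycle: a new five-membered ring of O6, C7, C3, C8 and N2 shares C8-N2 with the original ring and contains the double bond C3-C7. C8 is a stereocentre in each product.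

Each structure is the one optimised at B3LYP-D3(BJ)/def2-SVP, whatever the level of its energy; all barriers here are electronic energies in the gas phase; at 1.0 kcal/mol or less a gap counts as too close to call; the two barriers have one kind of zero: the separated molecules. For the cyanomethyl member the barrier at B3LYP/def2-SVP is 11.1 kcal/mol, for the difluoromethyl member it is 9.7 kcal/mol, a gap of 1.4 kcal/mol with the difluoromethyl member as the lower. The cyanomethyl member comes to a barrier of 4.3 kcal/mol at B3LYP-D3(BJ)/def2-SVP, the difluoromethyl member to one of 3.6 kcal/mol: 0.7 kcal/mol apart, and so too close to call. With the change of level the cyanomethyl member's barrier moves by -6.8 kcal/mol and the difluoromethyl member's by -6.1 kcal/mol; the difluoromethyl member's barrier less the cyanomethyl member's makes a gap of -1.4 kcal/mol before the change and of -0.7 kcal/mol after, a move of 0.7 kcal/mol. Taking the counted pairs of the class together, 266 pairs of 274 reactions, by size, the median move is 7.4 kcal/mol for a barrier and 0.6 kcal/mol for a gap, and eight gaps of ten move by 1.1 kcal/mol or less; counted over the 181 pairs whose gap is called at B3LYP/def2-SVP: the same order at B3LYP-D3(BJ)/def2-SVP in 157, the other order in 2, too close to call in 22; this pair is one of those counted. Where a further pair of the class comes in, carry the gap over from B3LYP/def2-SVP to B3LYP-D3(BJ)/def2-SVP unchanged and allow 1.1 kcal/mol, which covers eight cases of ten; against a gap's 0.6 kcal/mol, a barrier's own median move is 7.4 kcal/mol: twice as much or more; what is counted is how the change of level carries through a pair, not the error of either level. With 0.7 kcal/mol, the move of this pair's gap lies within the 1.1 kcal/mol that eight of ten keep; the pair's order, called at B3LYP/def2-SVP, comes too close to call at B3LYP-D3(BJ)/def2-SVP.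

How often such an estimate holds was counted on some computed cases of the class; for further cases it may hold less often.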